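I start with what sits around the reacting atoms. The azide `N#CC[N:1]=[N+:3]=[N-:9]` carries a cyanomethyl group on N1, so the cyano group is one carbon away from N1. N9 is the bare end of the azide, and N3 lies between the two. The partner is ethylene, `[CH2:8]=[CH2:7]`, with only hydrogens on C7 and C8.

Now the bonds. N1-C8 forms and N9-C7 forms. That closes a ring of five atoms, giving `N#CC[N:1]1[CH2:8][CH2:7][N:9]=[N:3]1`. C8-C7 drops to a single bond, and so does N1-N3.

How high should the climb be? The forecaster reasoned that an alkene without any biasing group would leave the barrier to the cost of bending the azide and pyramidalizing the alkene carbons. It reasoned that the cyano group could act only inductively, and that this might ease the climb marginally. The forecaster judged that additions of this kind should be slow when driven by heat alone.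

And the energy released? The forecaster reasoned that two new sigma bonds would replace two pi-type bonds, and that the ring would take back some of that gain. It expected a clear release of energy.

I need a convention before any number: what follows is electronic energy at ωB97M-V/def2-TZVP on geometries from B3LYP-D3(BJ)/def2-SVP in the gas phase wherever nothing else is named, with each barrier counted from the separated molecules. For this saddle point the calculation gives a barrier of 17.5 kcal/mol in electronic energy above the separated molecules at ωB97M-V/def2-TZVP//B3LYP-D3(BJ)/def2-SVP in the gas phase. On the barrier: the blind forecast of 19.0 kcal/mol for the barrier in electronic energy above the separated molecules at ωB97M-V/def2-TZVP//B3LYP-D3(BJ)/def2-SVP in the gas phase came out 1.5 kcal/mol too high, which counts as a hit. For the product side the calculation gives a reaction energy of -34.6 kcal/mol in electronic energy between the separate, relaxed molecules of the two sides at ωB97M-V/def2-TZVP//B3LYP-D3(BJ)/def2-SVP in the gas phase. On that quantity: the blind forecast of -25.0 kcal/mol for the reaction energy in electronic energy between the separate, relaxed molecules of the two sides at ωB97M-V/def2-TZVP//B3LYP-D3(BJ)/def2-SVP in the gas phase came out 9.6 kcal/mol too high.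

Next I keep the geometry and change the level. The calculation finds that on this one geometry the barrier in electronic energy above the separated molecules in the gas phase comes to 11.6 kcal/mol at B3LYP-D3(BJ)/def2-SVP, 9.8 kcal/mol at B3LYP-D3(BJ)/6-31G(d), 11.3 kcal/mol at PBE0-D3(BJ)/def2-SVP, 13.9 kcal/mol at PBE0-D3(BJ)/def2-TZVP and 17.5 kcal/mol at ωB97M-V/def2-TZVP. I take the shifts one at a time. Going from B3LYP-D3(BJ)/def2-SVP to B3LYP-D3(BJ)/6-31G(d)//B3LYP-D3(BJ)/def2-SVP, in electronic energy in the gas phase, lowers the barrier by 1.8 kcal/mol. Going from B3LYP-D3(BJ)/def2-SVP to PBE0-D3(BJ)/def2-SVP//B3LYP-D3(BJ)/def2-SVP, in electronic energy in the gas phase, moves the barrier by 0.3 kcal/mol, which counts as about the same. Going from B3LYP-D3(BJ)/def2-SVP to PBE0-D3(BJ)/def2-TZVP//B3LYP-D3(BJ)/def2-SVP, in electronic energy in the gas phase, raises the barrier by 2.3 kcal/mol.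

What surrounds the molecules is my closing question. Going from the gas phase to a conductor-like polarizable continuum model of acetonitrile at B3LYP-D3(BJ)/def2-SVP, in electronic energy, raises the barrier by 1.3 kcal/mol. Going from the gas phase to the SMD (solvation model based on density) continuum model of acetonitrile at B3LYP-D3(BJ)/def2-SVP, in electronic energy, moves the barrier by 0.4 kcal/mol, which counts as about the same. Going from the gas phase to a conductor-like polarizable continuum model of toluene at B3LYP-D3(BJ)/def2-SVP, in electronic energy, moves the barrier by 0.8 kcal/mol, which counts as about the same. Going from the gas phase to the SMD (solvation model based on density) continuum model of toluene at B3LYP-D3(BJ)/def2-SVP, in electronic energy, moves the barrier by 1.0 kcal/mol, which counts as about the same.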